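Before any number, what does the drawing itself tell? The step as drawn is `CC(=O)/[CH:4]=[CH:1]/[CH:9]=[CH2:2].C1COC([CH:3]=[O:6])O1>>CC(=O)[C@H:4]1[CH:1]=[CH:9][CH2:2][C@H:3](C2OCCO2)[O:6]1`. C4 carries an acetyl group, and its neighbour C1 carries a hydrogen. C2 is the methylene end of the chain, joined to C9. C3 is an aldehyde carbon, double-bonded to O6, and it bears a five-membered ring that holds two oxygens.

Which bonds have to change? C2-C3 and C4-O6 are the two new bonds. C3-O6 drops to a single bond, as do C2-C9 and C1-C4, and C9-C1 rises to a double bond. C4, C1, C9, C2, C3 and O6 make up the six-membered ring of the product as drawn. The step drawn here, read from left to right, is a hetero-Diels-Alder reaction of a diene with a heterodienophile.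

What has to be known next is the saddle point. The calculation locates one at B3LYP-D3(BJ)/def2-SVP, with the minima on both sides optimised at that level as well; its shape is exo, with the reacting atoms in a ring of six atoms. Every other level here is a single point on those geometries. Two things stay open: how high is the barrier, and how far does its number depend on the level? Unless something else is named, an energy here is an electronic energy at B3LYP-D3(BJ)/def2-SVP in the gas phase and a barrier is counted from the separated molecules. On the optimised structures, the calculation gives a 13.5 kcal/mol barrier at B3LYP-D3(BJ)/def2-SVP in the gas phase, in electronic energy, above the separated molecules.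

What does that level give with its dispersion term left out? On those geometries the answer is a 22.6 kcal/mol barrier at B3LYP/def2-SVP//B3LYP-D3(BJ)/def2-SVP in the gas phase, in electronic energy, above the separated molecules. What does a second functional on the same basis set give? On the same geometries it comes to an 11.4 kcal/mol barrier at PBE0-D3(BJ)/def2-SVP//B3LYP-D3(BJ)/def2-SVP in the gas phase, in electronic energy, above the separated molecules. And a different functional with a different basis set? Here the answer is a 19.7 kcal/mol barrier at ωB97M-V/def2-TZVP//B3LYP-D3(BJ)/def2-SVP in the gas phase, in electronic energy, above the separated molecules.

What energy lies between the two sides of the step? The optimised structures yield a -30.4 kcal/mol reaction energy at B3LYP-D3(BJ)/def2-SVP in the gas phase, in electronic energy, between the separate, relaxed molecules of the two sides. With the dispersion term left out, those same geometries bring a -21.8 kcal/mol reaction energy at B3LYP/def2-SVP//B3LYP-D3(BJ)/def2-SVP in the gas phase, in electronic energy, between the separate, relaxed molecules of the two sides. The second functional stands at a -39.3 kcal/mol reaction energy at PBE0-D3(BJ)/def2-SVP//B3LYP-D3(BJ)/def2-SVP in the gas phase, in electronic energy, between the separate, relaxed molecules of the two sides. For the third level comes a -31.1 kcal/mol reaction energy at ωB97M-V/def2-TZVP//B3LYP-D3(BJ)/def2-SVP in the gas phase, in electronic energy, between the separate, relaxed molecules of the two sides.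

How large is each gap in the barrier, and which way does it run? For the dispersion term, at B3LYP-D3(BJ)/def2-SVP, in electronic energy, the D3(BJ) dispersion term lowers the barrier, counted from the separated molecules, by 9.1 kcal/mol. Next, in the same order, with B3LYP-D3(BJ)/def2-SVP as the reference, PBE0-D3(BJ)/def2-SVP//B3LYP-D3(BJ)/def2-SVP gives a barrier, counted from the separated molecules, that is 2.1 kcal/mol lower, in electronic energy in the gas phase. Last of the three, with B3LYP-D3(BJ)/def2-SVP as the reference, ωB97M-V/def2-TZVP//B3LYP-D3(BJ)/def2-SVP gives a barrier, counted from the separated molecules, that is 6.2 kcal/mol higher, in electronic energy in the gas phase.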